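`COC(=O)c1ccc([S@:4]([CH2:9][CH3:2])=[O:8])cc1`

In the reactant, sulfur S4 carries three groups as drawn: the oxygen O8, an ethyl group and an aryl ring whose para position holds a methyl ester group. The step is drawn as `COC(=O)c1ccc([S@:4]([CH2:9][CH3:2])=[O:8])cc1>>[CH2:2]=[CH2:9].COC(=O)c1ccc([S:4][OH:8])cc1`. The step drawn here, read from left to right, is a sulfoxide syn elimination. The left side is one molecule, the sulfoxide `[CH3:2][CH2:9][S@:4](=[O:8])c1ccc(C(=O)OC)cc1`, with S4 drawn as a stereocentre. Its ethyl group joins S4 through the methylene carbon C9, and C2 is the methyl carbon bonded to C9, with H2 as one of its three hydrogens. Beyond S4 and each other, C2 and C9 carry hydrogen alone. The right side holds two molecules: ethene `[CH2:2]=[CH2:9]`, made up of C2 and C9 with their remaining hydrogens, and the sulfenic acid `COC(=O)c1ccc([S:4][OH:8])cc1`, in which S4 bears the aryl ring and O8, and O8 bears the former H2. The one new bond on the product side is H2-O8. The C2-H2 bond and the C9-S4 bond are gone. H2 passes from C2 to O8. The C2-C9 bond rises to a double bond. The sulfur-oxygen bond is drawn double on the left and single on the right. The energies are electronic, in the gas phase; by reaction energy is meant the difference between the separate, relaxed molecules of the two sides; the geometries come from B3LYP-D3(BJ)/def2-SVP and stay the same at both levels. At B3LYP/def2-SVP this step's reaction energy is 7.3 kcal/mol; at B3LYP-D3(BJ)/def2-SVP it is 13.5 kcal/mol, a shift of +6.2 kcal/mol. Among the 87 steps counted for this class, shifts run from +6.2 kcal/mol to +11.4 kcal/mol in eight cases of ten, with a median of +7.5 kcal/mol; this step, one of those counted, lies at the lower end of that span. For a further step of this class, the estimate of the reaction energy at B3LYP-D3(BJ)/def2-SVP is the value at B3LYP/def2-SVP plus 7.5 kcal/mol, usually to within 3.9 kcal/mol, that span's farthest reach from its median; that margin is on the change of level alone. For this step the rule yields 7.3 kcal/mol plus 7.5 kcal/mol, that is 14.8 kcal/mol; the calculation at B3LYP-D3(BJ)/def2-SVP has 13.5 kcal/mol; the difference, 1.3 kcal/mol, is inside the margin.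

How often such an estimate holds was counted on some computed cases of the class; for further cases it may hold less often.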